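What is the barrier of the step `c1cncc(C2CC[C:1](=[O+:7][O-:5])CC2)c1>>c1cncc(C2CC[C:1]3(CC2)[O:5][O:7]3)c1`, and how far does its value differ from level to level?

C1-O5 has to form, and C1-O7 drops to a single bond. O5 and O7 are bonded to each other in both structures, so C1, O5 and O7 close a three-membered ring, and C1 becomes a spiro centre shared with the cyclohexane ring. In the reactant O7 carries a formal positive charge and O5 a formal negative charge; the product has no formal charges. The pyridine ring, attached to the carbon of the cyclohexane ring opposite C1, keeps all its bonds as drawn. The step drawn here, read from left to right, is a closure of a carbonyl oxide to a dioxirane.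

Two questions are open. What does it cost in energy to reach the saddle point between these structures, and where does the product lie against the reactant? And what do other levels give for each?

The saddle point and the minima on both sides were optimised at B3LYP-D3(BJ)/def2-SVP, and every other level here is a single point on those geometries. Unless the sentence names something else, read every energy as electronic energy at B3LYP-D3(BJ)/def2-SVP in the gas phase and every barrier as measured from the reactant at its lowest located minimum. At the level of the geometries, closing the ring costs a 21.4 kcal/mol barrier above the reactant at its lowest located minimum, in electronic energy at B3LYP-D3(BJ)/def2-SVP in the gas phase. For the two ends of the step, the calculation has a -21.3 kcal/mol reaction energy between the reactant and the product, each at its lowest located minimum, in electronic energy at B3LYP-D3(BJ)/def2-SVP in the gas phase.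

What does B3LYP/6-31G(d) give? The saddle point comes out with a 20.7 kcal/mol barrier above the reactant at its lowest located minimum, in electronic energy at B3LYP/6-31G(d)//B3LYP-D3(BJ)/def2-SVP in the gas phase. The two ends of the step stand at a -22.0 kcal/mol reaction energy between the reactant and the product, each at its lowest located minimum, in electronic energy at B3LYP/6-31G(d)//B3LYP-D3(BJ)/def2-SVP in the gas phase. In electronic energy in the gas phase, the change from B3LYP-D3(BJ)/def2-SVP to B3LYP/6-31G(d)//B3LYP-D3(BJ)/def2-SVP moves the barrier, counted from the reactant at its lowest located minimum, by 0.7 kcal/mol: the two values count as about the same.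

Next comes PBE0-D3(BJ)/def2-SVP. Here the ring closure has a 23.2 kcal/mol barrier above the reactant at its lowest located minimum, in electronic energy at PBE0-D3(BJ)/def2-SVP//B3LYP-D3(BJ)/def2-SVP in the gas phase. Its balance between the two ends is a -24.4 kcal/mol reaction energy between the reactant and the product, each at its lowest located minimum, in electronic energy at PBE0-D3(BJ)/def2-SVP//B3LYP-D3(BJ)/def2-SVP in the gas phase. In electronic energy in the gas phase, the change from B3LYP-D3(BJ)/def2-SVP to PBE0-D3(BJ)/def2-SVP//B3LYP-D3(BJ)/def2-SVP raises the barrier, counted from the reactant at its lowest located minimum, by 1.8 kcal/mol.

The remaining level is ωB97M-V/def2-TZVP. The ring closure now has an 18.6 kcal/mol barrier above the reactant at its lowest located minimum, in electronic energy at ωB97M-V/def2-TZVP//B3LYP-D3(BJ)/def2-SVP in the gas phase. Between the two ends, this single point yields a -26.0 kcal/mol reaction energy between the reactant and the product, each at its lowest located minimum, in electronic energy at ωB97M-V/def2-TZVP//B3LYP-D3(BJ)/def2-SVP in the gas phase. In electronic energy in the gas phase, the change from B3LYP-D3(BJ)/def2-SVP to ωB97M-V/def2-TZVP//B3LYP-D3(BJ)/def2-SVP lowers the barrier, counted from the reactant at its lowest located minimum, by 2.8 kcal/mol.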